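Question: for the methyl shift `O=[N:3][NH:4][O:1][CH3:5]>>O=[N+:3]([NH:4][O-:1])[CH3:5]`, what did a forecast from the structures alone say about the barrier, the two partial bonds and the position of the transition state, and what does the calculation give?

The forecaster could see the two drawn structures, the list of changing bonds, the level and the medium. It could see no number of the calculation. The reactant `[CH3:5][O:1][NH:4][N:3]=O` carries the methyl carbon C5 on O1, and O1 is bonded to N4, which is bonded to the nitroso nitrogen N3. In the product `[CH3:5][N+:3](=O)[NH:4][O-:1]` the methyl group stands on N3, which is drawn with a positive formal charge, and O1 is drawn with a negative one. C5-O1 breaks and C5-N3 forms. The atoms C5, O1, N4 and N3 make a ring of four atoms at the saddle point.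

The forecaster reasoned that a saturated carbon bridging O1 and N3 in so small a ring would overlap poorly with both partners. It expected a flattened methyl group, cation-like in character, that would point its one available orbital at both atoms at once. The forecaster judged the bond to oxygen to be strong and thought that N3 would be an unwilling nucleophile. The barrier should therefore be high, in the forecaster's view. The forecaster argued that a product with separated charges should lie above the neutral reactant when no solvent surrounds it, and it concluded that the transition state would be late. It expected both partial bonds to be stretched, with the new bond to nitrogen expected to be a little more contracted than an even sharing of the methyl group would give, and the bond to oxygen expected to be a little more stretched.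

Now the geometry of the saddle point, for which the calculation gives 2.20 Å for C5-N3 and 2.13 Å for C5-O1 at the transition state. For what comes next, by bond order is meant the Wiberg bond order in the IAO basis, by charge the IAO charge, at B3LYP-D3(BJ)/def2-SVP on the data set's geometries. On how far each bond has come: C5-N3 has made 35% of its change in bond order at the transition state, and C5-O1 has made 59% of its change in bond order. The calculation also gives a bond order of 0.34 for C5-N3 and a bond order of 0.39 for C5-O1. On the two bonds side by side: C5-O1 is further along than C5-N3 at the transition state. On the average of the two: the two forming and breaking bonds have made 47% of their change in bond order on average at the transition state.

The question of height needs a convention: energies are given in electronic energy at B3LYP-D3/TZVP in the gas phase, unless something else is named, and a barrier is counted from the reactant as the data set optimised it on its own. The energies are the RGD1 data set's own, at B3LYP-D3/TZVP; the set assigned the saddle point to this reaction with a trained classifier and reports no path followed from it at a DFT level; bond orders and charges are ours, at B3LYP-D3(BJ)/def2-SVP on the data set's geometries. For the forward direction the calculation gives a 54.6 kcal/mol barrier in electronic energy at B3LYP-D3/TZVP in the gas phase (above the reactant as the data set optimised it on its own). Between the two sides it gives a reaction energy of 2.9 kcal/mol in electronic energy at B3LYP-D3/TZVP in the gas phase (between the molecules of the two sides, each as the data set optimised it on its own). For the way back it gives a reverse barrier of 51.7 kcal/mol in electronic energy at B3LYP-D3/TZVP in the gas phase (above the product as the data set optimised it on its own).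

The verdicts come item by item. On the height: the blind forecast of 52.0 kcal/mol for the barrier in electronic energy at B3LYP-D3/TZVP in the gas phase (above the reactant as the data set optimised it on its own) came out 2.6 kcal/mol too low. On the new bond: the blind forecast of 2.02 Å for C5-N3 at the transition state came out 0.18 Å too short. On the breaking bond: the forecast of 2.00 Å for C5-O1 came out 0.13 Å too short, which counts as a hit. On the position of the saddle point: the blind forecast that the transition state would be late does not hold: this is a central transition state.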